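The bonds made and broken are to be read from `CC(C)O[C:8](/[CH:3]=[N:1]/C)=[C:4](\C)[CH3:5]>>CC(C)O/[C:8](=[CH:3]/[NH:1]C)[C:4](C)=[CH2:5]`: H5-N1 is the new bond, and H5-C5 is lost. The step drawn here, read from left to right, is a [1,5] sigmatropic shift of hydrogen from a methyl group, cis to the imine carbon and facing the lone pair of nitrogen, to the nitrogen of a 1-azadiene, giving a dienamine.

The reactant, `C/N=C/C(OC(C)C)=C(C)C`, is one neutral molecule, an azadiene whose chain of four heavy atoms runs from N1 through C3 and C8 to C4. The product, `[CH2:5]=[C:4](C)/[C:8](=[CH:3]\[NH:1]C)OC(C)C`, is one neutral molecule as well, a dienamine and an isomer of the reactant. H5 starts on C5, one of the two methyl carbons attached to C4, and C5 becomes the methylene end of the product. N1 bears a methyl group and, in the product, the former H5 as the hydrogen of its new N-H bond. Along the chain from C5 to N1, the drawn bonds alternate in their change. C5-C4 rises to a double bond. C4-C8 drops to a single bond. C8-C3 rises to a double bond. C3-N1 drops to a single bond. C8 bears the isopropoxy group through its oxygen. In the reactant, the methyl group on N1 stands trans to C8 across C3-N1. In the product, N1 stands cis to C4 across C8-C3 and trans to the oxygen on C8.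

Geometries, harmonic frequencies and energies are all computed at B3LYP-D3(BJ)/def2-SVP in the gas phase; for both reaction energies the reactant side's energy is taken off the product side's: a difference between the reactant and the product, each at its lowest located minimum; the class is one in which one molecule becomes another; each species counts as an ideal gas at 1 atm, 298.15 K. The correction of this step is +1.5 kcal/mol: its reaction energy is 6.7 kcal/mol in electronic energy and 8.2 kcal/mol in free energy. By itself the entropy term is +0.6 kcal/mol: no molecule is gained or lost, so little free motion is traded for vibration or back; the rest of the correction, +0.9 kcal/mol, is zero-point energy and thermal enthalpy. Over 14,077 computed steps of every class in which one molecule becomes another (up to 26 non-hydrogen atoms), the correction has a median of 0.0 kcal/mol, and four in five lie between -1.7 kcal/mol and +2.8 kcal/mol; a step of an unknown class can go by its electronic reaction energy alone, give or take 2.8 kcal/mol. In this one class 71 steps are counted: median correction +1.2 kcal/mol, four fifths of them between +0.7 kcal/mol and +2.0 kcal/mol; this step's own correction lies inside that range. With the class known, add 1.2 kcal/mol to a further step's electronic reaction energy to get the one in free energy, with a margin of 0.8 kcal/mol, that range's farthest reach from its median; such a margin covers the correction alone and says nothing of how accurate either reaction energy is. This step by the coarser rule: 6.7 kcal/mol unchanged, against 8.2 kcal/mol from the calculation, a gap of 1.5 kcal/mol, inside that rule's margin of 2.8 kcal/mol. The class's rule, worked likewise: 6.7 kcal/mol plus 1.2 kcal/mol gives 7.9 kcal/mol, 0.3 kcal/mol from the computed 8.2 kcal/mol, inside the class's margin of 0.8 kcal/mol; on this step the class's rule is the closer of the two.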